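`C[N:4](C)[C:8](=[O:3])[CH2:6][C:9]#N`

Reading the drawing: the reactant is an amide, with C8 as its carbonyl carbon, double-bonded to O3 and carrying the dimethylamide nitrogen N4 with its two methyl groups; next to C8 sits the methylene carbon C6 with its two hydrogens, and C6 carries the cyano group through C9, triply bonded to its own nitrogen. As drawn, the step is `C[N:4](C)[C:8](=[O:3])[CH2:6][C:9]#N>>[O:3]=[C:8]=[CH2:6].C[N:4](C)[C:9]#N`. In this step a carbon-nitrogen bond forms, a carbon-carbon bond breaks, a carbon-nitrogen bond breaks and a carbon-carbon single bond becomes a double bond; the steps of its class, steps that start from one molecule, taken from two public data sets and computed anew, all share this pattern of bonds between the same elements. Of a structure only the changing bonds, and which of them have an atom in common, decide on membership; 10 non-hydrogen atoms is the largest member's size. Here one molecule gives two. N4-C8 breaks and N4-C9 forms, which passes the dimethylamide nitrogen from the carbonyl carbon over to the cyano carbon. C6-C9 breaks, and that parts the cyano carbon from the methylene. C6-C8 rises to a double bond. What is new in the products: in ketene, `[CH2:6]=[C:8]=[O:3]`, C8 bears two double bonds, one to O3 and one to C6, and C6 is a methylene end; in dimethylcyanamide, `C[N:4](C)[C:9]#N`, C9 bears N4 where C6 stood. At the saddle point four of the five labelled atoms form a ring, and the other labelled atom lies outside it. Both barriers are electronic energies in the gas phase, counted from the minimum at the reactant end of the path, on geometries from B3LYP-D3(BJ)/def2-SVP. At B3LYP/def2-SVP this step's barrier is 82.6 kcal/mol, at B3LYP-D3(BJ)/def2-SVP 81.1 kcal/mol: a move by -1.5 kcal/mol. Of its class 419 steps are computed alike: for them that move has a median of -0.5 kcal/mol, and eight of ten lie between -1.5 kcal/mol and +0.1 kcal/mol: this step lies at the lower edge of that span. The class's median move is small, -0.5 kcal/mol, so it is the allowance that counts; take the barrier at B3LYP/def2-SVP of a next step computed alike and add the median of its class; the barrier at B3LYP-D3(BJ)/def2-SVP should lie within 1.0 kcal/mol of that: of the steps counted, eight of ten or more bear that out. Left as it stands, this step's 82.6 kcal/mol at B3LYP/def2-SVP lies 1.5 kcal/mol from its barrier at B3LYP-D3(BJ)/def2-SVP; the sum with the median, 82.1 kcal/mol, is 1.0 kcal/mol off, within the allowance. This step is one of the 419 steps counted.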